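`N/[C:8](N[CH:9]=[O:1])=[CH:4]\O`

The forecaster thought first of a four-centre closure: it pictured the double bond C8-C4 of `N/[C:8](N[CH:9]=[O:1])=[CH:4]\O` adding across the formyl double bond C9-O1 within one molecule. Let us put the structures on the board and read what must happen.

In the reactant, C8 carries an amino group and the nitrogen that links it to C9. C4 carries the hydroxyl group. On the way to `N[C:8]12N[C@@H:9]1[O:1][C@@H:4]2O`, C8-C9 forms and C4-O1 forms. The four reacting atoms make a ring of four atoms. C8 and C9 are already joined through the nitrogen, so the new carbon-carbon bond also closes a ring of three atoms that shares this edge with the ring holding O1.

Now the reasoning from the structures alone. The forecaster reasoned that such a closure of two double bonds should be electronically disfavoured as a thermal process. It reasoned that the substituents would not help, since the carbon with the hydroxyl group would have to bond to oxygen while the carbon with two nitrogens would have to bond to the formyl carbon. The forecaster expected the two small rings to cost energy all along the path. The barrier should therefore be very high, and the forecaster concluded that the transition state would lie late, with both new bonds expected to be close to their final lengths. The forecaster assumed that the linking nitrogen would hold the carbon pair close, so the carbon-carbon bond should be the further advanced of the two.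

We turn to the calculation, geometry before energy. The saddle point shows lengths of 1.60 Å for C8-C9 and 2.13 Å for C4-O1 at the transition state. For reference, the calculation gives C8-C9 at 1.47 Å at the product end of the path and C4-O1 at 1.46 Å. A word on terms: by bond order is meant the Wiberg bond order in the IAO basis, by charge the IAO charge, at B3LYP-D3(BJ)/def2-SVP. By that measure, C8-C9 has covered 75% of the way to its product bond order at the transition state, and C4-O1 has covered 43% of the way to its product bond order. For the pair, the two forming bonds have made 59% of their change in bond order on average. As for the course of events, along the path the bonds change in one stage, and along the path C4-O1 lags behind C8-C9.

How high is the climb? The convention comes here: unless something else is named, an energy here is an electronic energy at M06-2X/def2-TZVP on geometries from B3LYP-D3(BJ)/def2-SVP in the gas phase, and a barrier is counted from the minimum at the reactant end of the path. The calculation gives an 85.1 kcal/mol barrier in electronic energy above the minimum at the reactant end of the path at M06-2X/def2-TZVP//B3LYP-D3(BJ)/def2-SVP in the gas phase. For the step as a whole it gives a reaction energy of 46.0 kcal/mol in electronic energy between the minima at the two ends of the path at M06-2X/def2-TZVP//B3LYP-D3(BJ)/def2-SVP in the gas phase.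

Now we go through the guesses one by one. On the height: the blind forecast of 60.0 kcal/mol for the barrier in electronic energy above the minimum at the reactant end of the path at M06-2X/def2-TZVP//B3LYP-D3(BJ)/def2-SVP in the gas phase came out 25.1 kcal/mol too low. On where the saddle point lies along the path: the blind forecast that the transition state would be late does not hold: this is a central transition state. On the carbon-carbon distance: the blind forecast of 2.00 Å for C8-C9 at the transition state came out 0.40 Å too long. On the carbon-oxygen distance: the forecast of 1.90 Å for C4-O1 came out 0.23 Å too short.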